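`COC(=O)C[C:3]#[N+:6][S-:5].Fc1cccc([CH:9]=[O:8])c1`

Two bonds have to be made, C3-C9 and S5-O8, in `COC(=O)C[C:3]#[N+:6][S-:5].Fc1cccc([CH:9]=[O:8])c1>>COC(=O)C[C:3]1=[N:6][S:5][O:8][C@@H:9]1c1cccc(F)c1`. Nothing breaks outright. I read the left side. C3 carries the methylene that leads to the ester group. N6 stands between C3 and S5, and S5 is the open end of the chain. C9 is the aldehyde carbon on the fluorinated ring, and O8 is its oxygen. So C3 goes to C9 and S5 goes to O8. That closes a five-membered ring of C3, N6, S5, O8 and C9. C9-O8 drops to a single bond. C3-N6 is drawn triple on the left and double on the right. The step drawn here, read from left to right, is a 1,3-dipolar cycloaddition of a nitrile sulfide to a carbonyl group. This way round is one of two ways in which these two partners could add; calculation alone does not settle which way such partners take in an experiment.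

Now the energy. The saddle point and the minima on both sides were optimised at B3LYP-D3(BJ)/def2-SVP, and every other level is a single point on those structures. How high is the barrier at the level of the optimisation? What do the two single-point levels give for this saddle point? Here the level is B3LYP-D3(BJ)/def2-SVP in the gas phase, energies are told in electronic energy and a barrier is measured from the separated molecules, save where something else is named. I start at home, where the step has a barrier of 9.0 kcal/mol above the separated molecules, in electronic energy at B3LYP-D3(BJ)/def2-SVP in the gas phase. I move to the other basis set and write down a barrier of 10.2 kcal/mol above the separated molecules, in electronic energy at B3LYP-D3(BJ)/6-31G(d)//B3LYP-D3(BJ)/def2-SVP in the gas phase. The remaining level is the one with another functional, and there I write down a barrier of 13.6 kcal/mol above the separated molecules, in electronic energy at ωB97M-V/def2-TZVP//B3LYP-D3(BJ)/def2-SVP in the gas phase.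

What about the two ends of the path? I take the levels in the same order. The ring product against the two starting molecules gives a reaction energy that comes to -16.8 kcal/mol between the separate, relaxed molecules of the two sides, in electronic energy at B3LYP-D3(BJ)/def2-SVP in the gas phase. The single point with the other basis set gives a reaction energy that comes to -17.2 kcal/mol between the separate, relaxed molecules of the two sides, in electronic energy at B3LYP-D3(BJ)/6-31G(d)//B3LYP-D3(BJ)/def2-SVP in the gas phase. The remaining single point gives a reaction energy that comes to -27.3 kcal/mol between the separate, relaxed molecules of the two sides, in electronic energy at ωB97M-V/def2-TZVP//B3LYP-D3(BJ)/def2-SVP in the gas phase.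

One job is left. How far does each barrier stand from the one at the level of the optimisation? I keep the same order again. In electronic energy in the gas phase, the change from B3LYP-D3(BJ)/def2-SVP to B3LYP-D3(BJ)/6-31G(d)//B3LYP-D3(BJ)/def2-SVP raises the barrier, counted from the separated molecules, by 1.2 kcal/mol. For the remaining level, in electronic energy in the gas phase, the change from B3LYP-D3(BJ)/def2-SVP to ωB97M-V/def2-TZVP//B3LYP-D3(BJ)/def2-SVP raises the barrier, counted from the separated molecules, by 4.6 kcal/mol.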